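We start at the reactant end of the path, with the two molecules written out on the board: `C/[C:1](CC#N)=[S+:9]\[O-:5].N#C[C:2]#[C:6]C#N>>C[C@:1]1(CC#N)[S:9][O:5][C:6](C#N)=[C:2]1C#N`. The step drawn here, read from left to right, is a 1,3-dipolar cycloaddition of a sulfine (a thiocarbonyl oxide) to an alkyne.

Let us read the left side slowly. In `C/[C:1](CC#N)=[S+:9]\[O-:5]`, C1 carries a methyl group and a cyanomethyl group and is doubly bonded to S9. S9 carries a formal positive charge and is bonded to O5, which carries a formal negative charge. So C1, S9 and O5 form a chain of three atoms, with the two formal charges on its last two atoms. In `N#C[C:2]#[C:6]C#N`, C2 and C6 are joined by a triple bond, and each of them bears one cyano group. Apart from our labels, this molecule looks the same from either end.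

Now the right side. C1 is bonded to C2, O5 is bonded to C6, and the drawing closes into a five-membered ring of C1, S9, O5, C6 and C2. Two bonds are new: C1-C2 and O5-C6. In the drawing, C1-S9 drops to a single bond and C2-C6 drops to a double bond. C2 and C6 keep their cyano groups. C1 now has four single bonds, to the methyl group, the cyanomethyl group, S9 and C2, and the formal charges on S9 and O5 are gone.

So what do we want to ask of the calculation? How high is the saddle point between these two ends? Where does it lie along the stretch in which the bonds change? Does the path pass through an intermediate, or does it run in a single stage?

Before we write any numbers on the board, we fix the convention: the level is B3LYP-D3(BJ)/def2-SVP in the gas phase and the energies are given in electronic energy, unless something else is named; a barrier is counted from the complex of the two partners. For the bonds, charges are IAO charges and bond orders are Wiberg bond orders in the IAO basis.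

We look at the two gaps between the partners, C1 to C2 and O5 to C6. In the calculation, at 2% of the stretch of the path in which the bonds change the electronic energy at B3LYP-D3(BJ)/def2-SVP in the gas phase is 8.4 kcal/mol above the complex of the two partners, with C1-C2 at 2.81 Å (bond order 0.04), O5-C6 at 2.40 Å (0.09).

Now we turn to the top of the profile. For the saddle point the calculation has a barrier in electronic energy above the complex of the two partners at B3LYP-D3(BJ)/def2-SVP in the gas phase that comes to 18.0 kcal/mol. Beside it we write a barrier in electronic energy above the complex of the two partners at ωB97M-V/def2-TZVP//B3LYP-D3(BJ)/def2-SVP in the gas phase that comes to 24.1 kcal/mol.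

And where does the saddle point stand along the stretch? The transition state lies at 38% of the stretch of the path in which the bonds change. Judged by how far the bond changes have come, the transition state is early.

What about the profile as a whole? The path runs in one stage.

How short are the two gaps on the far side of the saddle point? Next on the path, at 77% of the stretch of the path in which the bonds change the electronic energy at B3LYP-D3(BJ)/def2-SVP in the gas phase is 9.8 kcal/mol below the complex of the two partners, with C1-C2 at 1.95 Å (bond order 0.75), O5-C6 at 1.40 Å (1.01). At 77% of that stretch the path is not yet at its end: the energy there lies 39.7 kcal/mol above the minimum at the product end of the path. The calculation gives a -49.5 kcal/mol reaction energy in electronic energy between the minima at the two ends of the path at B3LYP-D3(BJ)/def2-SVP in the gas phase. A basis as small as def2-SVP describes oxidised sulfur poorly. B3LYP-D3(BJ)/def2-SVP puts this step's reaction energy too low: on the same geometries ωB97M-V/def2-TZVP gives -46.6 kcal/mol.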